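Question: through which transition state does the step `CC[O:2][C@:6]1(CC(C)(C)C)[N:7]=[N:4]1>>CC[O:2][C:6]CC(C)(C)C.[N:7]#[N:4]` pass, and what does it cost in energy?

The reactant holds a three-membered ring of one carbon and two nitrogen atoms. On the ring carbon C6 sit two groups: the ethoxy group, bound through O2, and a methylene group that carries a tert-butyl group. N7 and N4 are joined to each other by a double bond and each to C6 by a single bond. The step drawn here, read from left to right, is a loss of dinitrogen from a diazirine to a carbene. C6-N7 and C6-N4 break, and no new bond to another atom forms. On the right of the drawing, C6 has O2 and the methylene carbon as its neighbours, and the two nitrogen atoms leave as a molecule with a triple bond.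

How far have the two ring bonds stretched at the saddle point, and do they stand at the same stage? What happens at N7-N4 and at O2-C6 meanwhile? The optimised ring has C6-N7 at 1.45 Å at the reactant end of the path and C6-N4 at 1.47 Å. The saddle point shows C6-N7 at 1.73 Å and C6-N4 at 2.03 Å at the transition state. The bond orders are of Wiberg's kind, in the IAO basis and the charges are IAO charges, at B3LYP-D3(BJ)/def2-SVP. For the ring bonds, the calculation finds a bond order of 0.67 for C6-N7 at the transition state and a bond order of 0.51 for C6-N4. C6-N7 stands at 29% of its change in bond order, and C6-N4 stands at 45% of its change in bond order. The step has a synchronicity of 0.79 at the transition state, and the path runs in one stage. Between the nitrogen atoms the saddle point has a bond order of 2.33 for N7-N4 at the transition state, and on the ethoxy side it has a bond order of 1.26 for O2-C6.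

What becomes of the charge on the ring carbon? The calculation has a charge of 0.33 e on C6 at the reactant end of the path and a charge of 0.15 e on C6 at the transition state.

Where between reactant and products does this saddle point lie? The two breaking bonds have made 37% of their change in bond order on average; this is an early transition state.

What remains is the height of the climb and the end of the step. Unless something else is named, barriers are counted from the reactant at its lowest located minimum and given in electronic energy, in the gas phase, at PBE0-D3(BJ)/def2-SVP//B3LYP-D3(BJ)/def2-SVP. The calculation puts the step at a 33.5 kcal/mol barrier in electronic energy above the reactant at its lowest located minimum at PBE0-D3(BJ)/def2-SVP//B3LYP-D3(BJ)/def2-SVP in the gas phase. Does the surrounding medium move this height? The barrier, counted from the reactant at its lowest located minimum, moves by 0.5 kcal/mol on the way from the gas phase into the SMD (solvation model based on density) continuum model of acetonitrile, at B3LYP-D3(BJ)/def2-SVP, in electronic energy: the two values count as about the same. The step ends with a reaction energy that comes to 12.4 kcal/mol in electronic energy between the separate, relaxed molecules of the two sides at PBE0-D3(BJ)/def2-SVP//B3LYP-D3(BJ)/def2-SVP in the gas phase. On the same geometries the more reliable ωB97M-V/def2-TZVP gives this step a reaction energy of -2.6 kcal/mol. In electronic energy the step is therefore downhill, not uphill. ωB97M-V/def2-TZVP also gives this step a barrier of 29.2 kcal/mol, though there it is not clearly the better level.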